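Groups first. In `FC(F)(F)/[CH:2]=[CH:4]/[CH+][CH:8]=[CH2:3]>>FC(F)(F)[C@H:2]1[CH2:3][CH+:8]C=[CH:4]1` the trifluoromethyl group sits on C2, whose double-bond partner is C4, and C3 is a methylene end double-bonded to C8. The open chain runs C2, C4, the cationic carbon, C8, C3. The bond that must form is C3-C2, joining the two chain ends. C3-C8 drops to a single bond, C4-C2 drops to a single bond, and the bond from C4 to the chain's central carbon rises to a double bond. The product as drawn has a five-membered ring and keeps its positive charge. In that product C2 is a saturated carbon that still bears the trifluoromethyl group.

As drawn, from left to right, this step is a 4 pi electrocyclic ring closure of a pentadienyl cation.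

The forecaster reasoned that trading a pi bond for a sigma bond should release energy. It thought that charge on C2 would be costly in the open cation, and it expected ring closure to relieve that cost. For the barrier, the forecaster argued that good overlap in a U-shaped form should make closure easy. It assumed that reaching that shape from the extended minimum would cost energy, and that some delocalization would be lost on the way up.

The level is ωB97M-V/def2-TZVP//B3LYP-D3(BJ)/def2-SVP in the gas phase and the energies are given in electronic energy, unless something else is named; a barrier is counted from the reactant at its lowest located minimum.

The closure has a barrier in electronic energy above the reactant at its lowest located minimum at ωB97M-V/def2-TZVP//B3LYP-D3(BJ)/def2-SVP in the gas phase that comes to 10.0 kcal/mol. The blind forecast of 12.0 kcal/mol for the barrier in electronic energy above the reactant at its lowest located minimum at ωB97M-V/def2-TZVP//B3LYP-D3(BJ)/def2-SVP in the gas phase came out 2.0 kcal/mol too high, which counts as a hit.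

Now the vibrations. Zero-point energy is the vibrational energy a molecule keeps even in its lowest vibrational state. With that term included, the step shows a barrier in electronic energy with zero-point energy above the reactant at its lowest located minimum at ωB97M-V/def2-TZVP//B3LYP-D3(BJ)/def2-SVP in the gas phase that comes to 9.4 kcal/mol. Going from electronic energy to electronic energy with zero-point energy at B3LYP-D3(BJ)/def2-SVP in the gas phase moves the barrier, counted from the reactant at its lowest located minimum, by 0.5 kcal/mol, which counts as about the same.

Thermal terms are next. The step then has a barrier in enthalpy above the reactant at its lowest located minimum at ωB97M-V/def2-TZVP//B3LYP-D3(BJ)/def2-SVP in the gas phase that comes to 8.7 kcal/mol. Going from electronic energy to enthalpy at B3LYP-D3(BJ)/def2-SVP in the gas phase lowers the barrier, counted from the reactant at its lowest located minimum, by 1.3 kcal/mol.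

On to the free energies. Here the step has a barrier in free energy (harmonic, 1 atm) above the reactant at its lowest located minimum at ωB97M-V/def2-TZVP//B3LYP-D3(BJ)/def2-SVP in the gas phase that comes to 10.3 kcal/mol. Going from electronic energy to free energy (harmonic, 1 atm) at B3LYP-D3(BJ)/def2-SVP in the gas phase moves the barrier, counted from the reactant at its lowest located minimum, by 0.3 kcal/mol, which counts as about the same. The low modes are the next thing to vary. Their treatment gives a barrier in free energy (low modes after Grimme, 1 atm) above the reactant at its lowest located minimum at ωB97M-V/def2-TZVP//B3LYP-D3(BJ)/def2-SVP in the gas phase that comes to 10.3 kcal/mol. The standard state is the last thing to vary. The harmonic treatment now gives a barrier in free energy (harmonic, 1 M) above the reactant at its lowest located minimum at ωB97M-V/def2-TZVP//B3LYP-D3(BJ)/def2-SVP in the gas phase that comes to 10.3 kcal/mol. With the low modes treated as before, the step has a barrier in free energy (low modes after Grimme, 1 M) above the reactant at its lowest located minimum at ωB97M-V/def2-TZVP//B3LYP-D3(BJ)/def2-SVP in the gas phase that comes to 10.3 kcal/mol.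

Now the same geometries under other levels. With the saddle point and the minima on both sides kept as optimised at B3LYP-D3(BJ)/def2-SVP, the barrier in electronic energy above the reactant at its lowest located minimum in the gas phase comes to 12.4 kcal/mol at B3LYP-D3(BJ)/def2-SVP, 11.2 kcal/mol at M06-2X/def2-TZVP, 10.3 kcal/mol at PBE0-D3(BJ)/def2-TZVP, 11.7 kcal/mol at ωB97X-D/def2-TZVP and 10.0 kcal/mol at ωB97M-V/def2-TZVP. Each shift against the geometry's own level is worth keeping in these notes. Set against B3LYP-D3(BJ)/def2-SVP, M06-2X/def2-TZVP//B3LYP-D3(BJ)/def2-SVP lowers the barrier, counted from the reactant at its lowest located minimum, by 1.1 kcal/mol, both in electronic energy in the gas phase. Next, set against B3LYP-D3(BJ)/def2-SVP, PBE0-D3(BJ)/def2-TZVP//B3LYP-D3(BJ)/def2-SVP lowers the barrier, counted from the reactant at its lowest located minimum, by 2.1 kcal/mol, both in electronic energy in the gas phase. Then, set against B3LYP-D3(BJ)/def2-SVP, ωB97X-D/def2-TZVP//B3LYP-D3(BJ)/def2-SVP moves the barrier, counted from the reactant at its lowest located minimum, by 0.7 kcal/mol, which counts as about the same, both in electronic energy in the gas phase.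

The step leads to the cyclic cation `FC(F)(F)[C@@H]1C=C[CH+]C1`. The path ends there with a reaction energy in electronic energy between the minima at the two ends of the path at ωB97M-V/def2-TZVP//B3LYP-D3(BJ)/def2-SVP in the gas phase that comes to -29.0 kcal/mol. Beside it stands a reaction energy in electronic energy between the minima at the two ends of the path at B3LYP-D3(BJ)/def2-SVP in the gas phase that comes to -24.4 kcal/mol. Then comes a reaction energy in electronic energy between the separate, relaxed molecules of the two sides at ωB97M-V/def2-TZVP//B3LYP-D3(BJ)/def2-SVP in the gas phase that comes to -22.5 kcal/mol. The blind forecast of -22.0 kcal/mol for the reaction energy in electronic energy between the separate, relaxed molecules of the two sides at ωB97M-V/def2-TZVP//B3LYP-D3(BJ)/def2-SVP in the gas phase came out 0.5 kcal/mol too high, which counts as a hit.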